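The bonds to make and break, read off `N#CC[N:2]=[N+:6]=[N-:1].CC(=O)N[CH:7]=[CH2:3]>>CC(=O)N[C@H:7]1[N:2](CC#N)[N:6]=[N:1][CH2:3]1`: N2-C7 and N1-C3 form, and N2-N6 and C7-C3 each drop to a single bond. As drawn, from left to right, this step is a 1,3-dipolar cycloaddition of an azide to an alkene. Every pair of atoms bonded in the reactants stays bonded in the product, so the two molecules are joined and nothing is cut loose.

The azide is `N#CC[N:2]=[N+:6]=[N-:1]`. Its three nitrogens run N2, N6, N1 in a chain, with the formal positive charge on N6 and the formal negative charge on N1. N2 is the end that carries the substituent, a methylene group bearing a cyano group. The alkene is `[CH2:3]=[CH:7]NC(C)=O`. C7 is its substituted carbon: it holds one hydrogen and the nitrogen of an acetamide group, and that nitrogen keeps its own hydrogen and its acetyl group. C3 is the bare end, a terminal methylene with two hydrogens. The pairing as drawn puts the substituted azide nitrogen N2 on the substituted alkene carbon C7, and the terminal nitrogen N1 on the terminal carbon C3. N6-N1 is drawn double on both sides of the arrow.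

The product is `CC(=O)N[C@@H:7]1[CH2:3][N:1]=[N:6][N:2]1CC#N`: a new ring of five atoms, N2, N6, N1, C3 and C7, with both formal charges gone. N2 now bears the cyanomethyl substituent and two ring bonds. C7 bears the acetamide nitrogen, one hydrogen and a defined configuration as drawn, and C3 is a ring methylene.

The geometries come from B3LYP-D3(BJ)/def2-SVP; the barriers, electronic energies in the gas phase, count from the separated molecules. -8.7 kcal/mol: by so much this step's barrier moves from B3LYP/def2-SVP, 14.7 kcal/mol, to B3LYP-D3(BJ)/def2-SVP, 6.0 kcal/mol. Among the 443 steps of its class computed alike the median move is -7.8 kcal/mol; between -9.4 kcal/mol and -6.3 kcal/mol lie eight of ten: this step lies inside that span. What to allow for on a next step of this class computed alike: 1.6 kcal/mol around the barrier at B3LYP/def2-SVP with the class's median added, as in eight of ten or more of these steps. For this step the sum is 6.9 kcal/mol and the barrier at B3LYP-D3(BJ)/def2-SVP 6.0 kcal/mol: 0.9 kcal/mol apart, within the allowance.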